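Which groups sit on the reacting atoms of `CC(=O)[C:7]#[N+:2][O-:5].CO/[CH:3]=[CH:8]/C=O>>CO[C@H:3]1[O:5][N:2]=[C:7](C(C)=O)[C@@H:8]1C=O`? An acetyl group sits on C7, the carbon of the nitrile oxide. Its neighbour N2 carries the plus charge and is bonded to O5, which carries the minus charge. In the alkene, a methoxy group and one hydrogen sit on C3, and a formyl group and one hydrogen sit on C8.

The step drawn here, read from left to right, is a 1,3-dipolar cycloaddition of a nitrile oxide to an alkene.

What stands on the product side? One neutral molecule with a ring of five atoms, linked in the order O5, N2, C7, C8, C3 and back to O5. The formal charges of N2 and O5 are absent there.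

Which bonds are new, and which change? Two bonds form: C7-C8 and O5-C3. C8-C3, a double bond in the alkene, drops to a single bond. C7-N2, a triple bond in the nitrile oxide, drops to a double bond.

What surrounds the new bonds in the ring? C3 bears two oxygens, O5 and the methoxy oxygen. C8 is bonded to three carbons: C3, C7 and the formyl carbon. Both C3 and C8 are stereocentres as drawn.

The comparison is of electronic energies in the gas phase; one set of geometries, optimised at B3LYP-D3(BJ)/def2-SVP, serves both levels; a reaction energy is the difference between the separate, relaxed molecules of the two sides.

This step's reaction energy reads -42.6 kcal/mol at B3LYP-D3(BJ)/def2-SVP and -37.3 kcal/mol at B3LYP-D3(BJ)/def2-TZVP: the reaction energy shifts by +5.3 kcal/mol.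

Over 1,539 counted steps of this class, the median shift is +4.4 kcal/mol, with eight of ten between +3.3 kcal/mol and +5.6 kcal/mol; this step is among those counted and lies inside that span.

Given a further step of the class, the reaction energy at B3LYP-D3(BJ)/def2-TZVP is estimated as the one at B3LYP-D3(BJ)/def2-SVP plus 4.4 kcal/mol, give or take 1.2 kcal/mol (how far the span above reaches from its median); what the margin covers is the shift's spread among the counted steps, not the error of either level.

For this step the rule yields -42.6 kcal/mol plus 4.4 kcal/mol, that is -38.2 kcal/mol; the calculation at B3LYP-D3(BJ)/def2-TZVP has -37.3 kcal/mol; 0.9 kcal/mol apart, inside the margin. For steps of this kind the more reliable ωB97M-V/def2-TZVP puts the reaction energy about 12 kcal/mol lower than B3LYP-D3(BJ)/def2-TZVP does, which would make it about -49 kcal/mol for this step.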